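`C[Si](C)(C)[C:2]#[N+:8][O-:9].FC(F)(F)[C:5]#[CH:3]>>C[Si](C)(C)[c:2]1[n:8][o:9][c:5](C(F)(F)F)[cH:3]1`

`Fc1ccc([C:2]#[N+:8][O-:9])cc1.FC(F)(F)[C:5]#[CH:3]>>Fc1ccc(-[c:2]2[n:8][o:9][c:5](C(F)(F)F)[cH:3]2)cc1`

Taken from left to right as drawn, each of the two reactions is a 1,3-dipolar cycloaddition of a nitrile oxide to an alkyne.

The single change between the two reactions is the group on C2: a trimethylsilyl group in the trimethylsilyl member, a 4-fluorophenyl group in the 4-fluorophenyl member. On the left-hand side of each member stand two separate molecules. One is the nitrile oxide, a chain of C2, N8 and O9 with a triple bond between C2 and N8, a positive formal charge on N8 and a negative formal charge on O9. The other is the same alkyne in both members, with a triple bond between C3 and C5, a hydrogen on C3 and a trifluoromethyl group on C5. On the right-hand side of each member stands one molecule, built on a ring of five atoms that runs C2, N8, O9, C5, C3. Two bonds form: C2-C3 and O9-C5 are new on the right-hand side. The triple bonds C2-N8 and C3-C5 are gone, each of these atom pairs now joined by a ring bond, and the two formal charges are gone as well. The changed group stands on C2 on both sides, directly on an atom whose bonds change, one of the two carbons of the new C2-C3 bond. Its point of attachment is silicon in the trimethylsilyl member and a ring carbon in the 4-fluorophenyl member, where the fluorine lies further off, on the ring carbon opposite.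

Reactants and products keep the structures optimised at B3LYP-D3(BJ)/def2-SVP, where their harmonic frequencies are computed as well; only the kind of energy changes; level and medium stay B3LYP-D3(BJ)/def2-SVP and the gas phase; which member has the lower, that is the more negative, reaction energy is said only for differences above 1.0 kcal/mol; either member's reaction energy is a difference between the separate, relaxed molecules of the two sides: right-hand side less left-hand side; in the zero-point-corrected energy each molecule's electronic energy is raised by the zero-point energy of its harmonic vibrations.

In electronic energy the trimethylsilyl member shows a reaction energy of -69.8 kcal/mol, the 4-fluorophenyl member one of -83.4 kcal/mol: a difference of 13.6 kcal/mol, and the 4-fluorophenyl member lies lower.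

Taken in the zero-point-corrected energy, the reaction energy is -66.0 kcal/mol in the trimethylsilyl member's case and -78.9 kcal/mol in the 4-fluorophenyl member's; the 4-fluorophenyl member's reaction energy is the lower of the two, by 12.9 kcal/mol.

Run the 4-fluorophenyl member's reaction forwards and the trimethylsilyl member's backwards, on paper: the energy of that exchange is the 4-fluorophenyl member's reaction energy less the trimethylsilyl member's.

The step from electronic energy to the zero-point-corrected energy changes the reaction energy of the trimethylsilyl member by +3.8 kcal/mol and that of the 4-fluorophenyl member by +4.5 kcal/mol; that takes the difference from -13.6 kcal/mol to -12.9 kcal/mol: a change of 0.7 kcal/mol.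

For this class the count runs over 245 pairs, which draw on 172 reactions: signs aside, the median is 4.8 kcal/mol for a reaction energy's shift and 0.2 kcal/mol for a difference's change, and 0.4 kcal/mol bounds the change in eight pairs out of ten; ranking is possible in electronic energy for 156 pairs: in the zero-point-corrected energy the ranking comes out the same in 152, opposite in none, too close to call in 4; the pairs counted for the class include this pair.

For a pair of the class that was not counted, take the difference as it stands in electronic energy and use that value in the zero-point-corrected energy: eight pairs out of ten stay within 0.4 kcal/mol; the ranking is kept in 152 of 156 ranked pairs; for a single reaction energy the median shift is 4.8 kcal/mol: at least twice a difference's 0.2 kcal/mol; the 0.4 kcal/mol reflects how the differences scatter, not how accurate the harmonic treatment is.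

Held against that rule, this pair's difference changes by 0.7 kcal/mol, outside the rule's 0.4 kcal/mol; in electronic energy as in the zero-point-corrected energy, the lower reaction energy belongs to the 4-fluorophenyl member.

How often such an estimate holds was counted on some computed cases of the class; for further cases it may hold less often.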